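`C[n:9]1[n:1][n:8][c:2](-c2ccccc2[N+](=O)[O-])[n:6]1`

A methyl group sits on N9 and a benzene ring sits on C2 in the reaction as drawn, `C[n:9]1[n:1][n:8][c:2](-c2ccccc2[N+](=O)[O-])[n:6]1>>C[N-:9][N+:6]#[C:2]c1ccccc1[N+](=O)[O-].[N:1]#[N:8]`. That benzene ring carries a nitro group on the carbon next to the one joined to C2. As drawn, from left to right, this step is a loss of dinitrogen from a 2,5-disubstituted tetrazole to a nitrile imine.

The reactant `C[n:9]1[n:1][n:8][c:2](-c2ccccc2[N+](=O)[O-])[n:6]1` has a five-membered ring of four nitrogens and one carbon. Going round it, the ring runs N9, N1, N8, C2, N6 and back to N9. N9, with its methyl group, lies between N1 and N6, and C2 lies between N8 and N6. The three ring nitrogens N1, N8 and N6 carry no group. No atom of the ring bears a formal charge as drawn. The nitro group has its own formal charges, plus on its nitrogen and minus on one oxygen, on both sides of the reaction. It stays untouched, as do the methyl group and the link from C2 to the benzene ring.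

Two ring bonds break: C2-N8 and N9-N1. N1 and N8 leave the ring as a pair, and N1-N8 is a triple bond in the product `N#N`. What remains is the open chain `C[N-:9][N+:6]#[C:2]c1ccccc1[N+](=O)[O-]`. In it, C2-N6 is a triple bond and N6 bears a formal positive charge. N9 stays bonded to N6, holds its methyl group and bears a formal negative charge.

Barriers from the reactant at its lowest located minimum, in electronic energy, in the gas phase, on geometries optimised at B3LYP-D3(BJ)/def2-SVP. At B3LYP/def2-SVP this step's barrier is 42.8 kcal/mol, at B3LYP-D3(BJ)/def2-SVP 42.7 kcal/mol: a move by -0.1 kcal/mol. Over 125 steps of the class, computed alike, that change has a median of 0.0 kcal/mol; its middle eight tenths run from -0.5 kcal/mol to +0.2 kcal/mol: this step lies inside that span. A small median move, 0.0 kcal/mol: on a next step of this class computed alike allow for 0.5 kcal/mol around the barrier at B3LYP/def2-SVP with the median added: so near the sum came to the barrier at B3LYP-D3(BJ)/def2-SVP in eight of ten or more of these steps. For this step too the sum came within the allowance: 42.8 kcal/mol, 0.1 kcal/mol from its barrier at B3LYP-D3(BJ)/def2-SVP.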